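`C[C:2](=[O:4])[N:9](C1OCCO1)[SiH3:1]>>C/[C:2]([O:4][SiH3:1])=[N:9]\C1OCCO1`

`CC[N:9]([SiH3:1])[C:2](C)=[O:4]>>CC/[N:9]=[C:2](\C)[O:4][SiH3:1]`

Taken from left to right as drawn, each of the two reactions is a 1,3-shift of a silyl group from nitrogen to oxygen.

The single change between the two structures is the group on N9: a 1,3-dioxolan-2-yl ring in the 1,3-dioxolan-2-yl member, an ethyl group in the ethyl member. The ring has five members, and its attachment carbon bears both ring oxygens; the ethyl group is attached through its methylene end. On the left-hand side of each reaction stands an amide: N9 bears the silyl group and the varied group and is joined to the carbonyl carbon C2, which carries O4. On the right-hand side stands an open-chain silyl ether of the imine form, with the silyl group on O4 and the varied group on the imine nitrogen N9. The bond changes are the same for both members: the Si1-O4 bond forms, the Si1-N9 bond breaks, N9-C2 rises to a double bond and C2-O4 drops to a single bond. On both sides the varied group stands directly on N9, an atom whose bonds change; C2 lies one bond beyond N9.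

Which member has the lower, that is the more negative, reaction energy is said only for differences above 1.0 kcal/mol; the structures of reactants and products were optimised once, in the gas phase, and both media use them; one definition serves both members: right-hand side less left-hand side, taken between the reactant and the product, each at its lowest located minimum; the four reaction energies are electronic energies, computed at B3LYP-D3(BJ)/def2-SVP.

In the gas phase the reaction energy of the 1,3-dioxolan-2-yl member is 5.6 kcal/mol and that of the ethyl member 5.8 kcal/mol: too close to call, the difference being 0.2 kcal/mol.

For the reaction energy in a conductor-like polarizable continuum model of acetonitrile the calculation returns 7.0 kcal/mol for the 1,3-dioxolan-2-yl member and 8.4 kcal/mol for the ethyl member: the 1,3-dioxolan-2-yl member is lower in reaction energy by 1.4 kcal/mol.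

The difference, the ethyl member's reaction energy less the 1,3-dioxolan-2-yl member's, is what a formal exchange would cost or give: the ethyl member's reaction forwards together with the 1,3-dioxolan-2-yl member's backwards.

The step from the gas phase to the conductor-like model of acetonitrile changes the reaction energy of the 1,3-dioxolan-2-yl member by +1.4 kcal/mol and that of the ethyl member by +2.6 kcal/mol: the difference goes from +0.2 kcal/mol to +1.4 kcal/mol, a change of 1.2 kcal/mol.

Within the class (216 counted pairs from 160 reactions), one reaction energy shifts by 2.0 kcal/mol and a pair's difference by 0.4 kcal/mol (median sizes); in eight pairs out of ten the difference changes by 0.6 kcal/mol at most; a lower member is named in the gas phase in 95 pairs; in the conductor-like model of acetonitrile that member stays lower in 68, gives way in none, and the call is too close in 27; the pairs counted for the class include this pair.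

Given a further pair from this class, the difference in the gas phase is kept as the estimate in the conductor-like model of acetonitrile, with 0.6 kcal/mol either way covering eight cases out of ten; the ranking is kept in 68 of 95 ranked pairs; one reaction energy alone shifts by 2.0 kcal/mol in the median, at least double the 0.4 kcal/mol of a difference; the 0.6 kcal/mol reflects how the differences scatter, not how accurate the continuum model is.

This pair's own difference changes by 1.2 kcal/mol between the two settings, outside the rule's 0.6 kcal/mol; the call is too close in the gas phase; in the conductor-like model of acetonitrile the lower reaction energy belongs to the 1,3-dioxolan-2-yl member.

How often such an estimate holds was counted on some computed cases of the class; for further cases it may hold less often.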